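Before any energy, I look at the drawing: `CC[C:7]([CH:1]=[CH2:5])=[CH2:3].CC/[CH:2]=[N:6]/C>>CC[C:7]1=[CH:1][CH2:5][C@@H:2](CC)[N:6](C)[CH2:3]1`. The diene carries an ethyl group on C7, one of its inner carbons, and C1 next to it has only hydrogen. Its two ends, C3 and C5, are methylene ends with nothing else on them. The other partner has an ethyl group on C2 and a methyl group on N6, so both atoms of its carbon-nitrogen double bond carry a substituent. The step drawn here, read from left to right, is a hetero-Diels-Alder reaction of a diene with a heterodienophile. Reading the product, C5-C2 and C3-N6 form, and a six-membered ring closes with the nitrogen in it. C1-C7 rises to a double bond, while C5-C1, C7-C3 and C2-N6 each drop to a single bond. The saddle point has the six reacting atoms in a ring and is exo, with the ethyl group on C2 as the reference group.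

How high is the climb to that saddle point? Is there one figure for it, or does the figure move with the kind of energy and with the place where the count starts?

To fix terms, unless something else is named, barriers are counted from the separated molecules and given in electronic energy, in the gas phase, at ωB97M-V/def2-TZVP//B3LYP-D3(BJ)/def2-SVP. On that footing the step has a barrier of 25.6 kcal/mol at ωB97M-V/def2-TZVP//B3LYP-D3(BJ)/def2-SVP in the gas phase, in electronic energy, above the separated molecules. Zero-point energy is the vibrational energy that a molecule keeps even at absolute zero. With that term in, the step shows a barrier of 27.4 kcal/mol at ωB97M-V/def2-TZVP//B3LYP-D3(BJ)/def2-SVP in the gas phase, in electronic energy with zero-point energy, above the separated molecules. Enthalpy comes next, with a barrier of 26.6 kcal/mol at ωB97M-V/def2-TZVP//B3LYP-D3(BJ)/def2-SVP in the gas phase, in enthalpy, above the separated molecules. Free energy is the figure I turn to after that, and here the step has a barrier of 40.5 kcal/mol at ωB97M-V/def2-TZVP//B3LYP-D3(BJ)/def2-SVP in the gas phase, in free energy (harmonic, 1 atm), above the separated molecules. The Grimme handling of the low modes gives a barrier of 41.2 kcal/mol at ωB97M-V/def2-TZVP//B3LYP-D3(BJ)/def2-SVP in the gas phase, in free energy (low modes after Grimme, 1 atm), above the separated molecules. Changing the standard state brings a barrier of 38.6 kcal/mol at ωB97M-V/def2-TZVP//B3LYP-D3(BJ)/def2-SVP in the gas phase, in free energy (harmonic, 1 M), above the separated molecules. With both choices made, the step has a barrier of 39.3 kcal/mol at ωB97M-V/def2-TZVP//B3LYP-D3(BJ)/def2-SVP in the gas phase, in free energy (low modes after Grimme, 1 M), above the separated molecules.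

Where does the count begin? Up to now it began from the separated molecules, but the two partners also form a complex. Counted from the complex of the two partners the barrier in electronic energy at B3LYP-D3(BJ)/def2-SVP in the gas phase is 1.5 kcal/mol higher than counted from the separated molecules. The depth of the complex is no sharp number here: in a double-zeta basis close partners borrow each other's basis functions, and that lowers both the complex and the transition state by a few kcal/mol against the separated molecules. Now for the heights above the complex itself. The step has a barrier of 26.4 kcal/mol at ωB97M-V/def2-TZVP//B3LYP-D3(BJ)/def2-SVP in the gas phase, in electronic energy, above the complex of the two partners. In free energy, the calculation puts it at a barrier of 32.2 kcal/mol at ωB97M-V/def2-TZVP//B3LYP-D3(BJ)/def2-SVP in the gas phase, in free energy (harmonic, 1 atm), above the complex of the two partners.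

And where does the step lead? The path shows a -26.8 kcal/mol reaction energy at B3LYP-D3(BJ)/def2-SVP in the gas phase, in electronic energy, between the minima at the two ends of the path. The step also has a -27.4 kcal/mol reaction energy at ωB97M-V/def2-TZVP//B3LYP-D3(BJ)/def2-SVP in the gas phase, in electronic energy, between the minima at the two ends of the path.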